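A: The forecaster saw the drawn structures, the two bonds that change, the level and the medium, and it saw no number of the calculation.

B: What step was in front of it?

A: This one: `[C@H]1([C@H](O)[C@H](O[C@@H]1Nc1nc[n:2]c2c(N(C)C)ncnc21)CO)O.[CH3:5][Br:9]>>O[C@@H]1[C@@H]([C@@H](CO)O[C@@H]1Nc1nc[n+:2](c2c(N(C)C)ncnc21)[CH3:5])O.[Br-:9]`. What happens here is a substitution of halide by the ring nitrogen of a pyridine-type heteroarene. The heteroarene has two fused six-membered rings with four ring nitrogens. A dimethylamino group sits on one ring, and an amino group carrying a sugar ring sits on the other. N2-C5 forms and C5-Br9 breaks, and a neutral pair gives a cation and a bromide anion.

B: What did the forecaster make of the nucleophile?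

A: The forecaster reasoned that the extra ring nitrogens would withdraw electron density and lower the basicity of N2. It expected the dimethylamino and sugar-bearing amino groups to donate strongly into the rings. The nucleophilicity of N2 should come out close to that of a simple pyridine, or slightly below it.

B: And what would the separation of charge cost?

A: The forecaster reasoned that only the attraction between the two partners would offset it. It expected a penalty from the neighbouring dimethylamino group, which the incoming methyl group would push against. It reasoned that joining two molecules should add an entropy cost to the electronic barrier.

B: What did it picture for the two bonds?

A: It expected the carbon-bromine bond to be clearly stretched. It reasoned that the push from the dimethylamino group should keep the forming N2-C5 bond slightly long.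

B: Now the calculation. What stands behind its numbers?

A: The origin of both geometries and energies is a neural network potential, OrbMol v2. Energies are gas-phase free energy (Grimme's treatment of low modes, at 298 K and 1 atm), measured from the separate molecules, if nothing else is said.

B: How high does the barrier lie?

A: The computation shows a barrier of 44.0 kcal/mol. The blind guess of 36.0 kcal/mol for the barrier was 8.0 kcal/mol too low. A single initial conformer stands behind the barrier.

B: What about the bonding at the saddle point?

A: GFN2-xTB supplied charges and Wiberg bond orders. The saddle point shows a bond order of 0.42 for N2-C5 in the transition structure and a bond order of 0.50 for C5-Br9.

B: And the lengths, taking the new bond now?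

A: The product side shows an N2-C5 length of 1.49 Å in the path's last minimum, and the saddle point shows N2-C5 at 1.91 Å at the saddle. The forecast of 2.02 Å for N2-C5 turned out 0.11 Å too long.

B: The bond to bromine?

A: The reactant side shows C5-Br9 measuring 1.94 Å at the reactant end, and the saddle point shows C5-Br9 of length 2.52 Å in the transition structure. The guess of 2.52 Å for C5-Br9 was right to the printed digit. The potential approximates ωB97M-V in def2-TZVPD.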